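In `C[C:1]#[N+:4][CH2-:6]` a methyl group sits on C1, which is triply bound to the positively charged N4, and N4 carries the negatively charged methylene end C6. In `COC[CH:9]=[C:5](C)C` C9 bears a methoxymethyl group and C5 bears two methyl groups, with a double bond joining C9 and C5. The whole step is `C[C:1]#[N+:4][CH2-:6].COC[CH:9]=[C:5](C)C>>COC[C@H:9]1[C:1](C)=[N:4][CH2:6][C:5]1(C)C`. The step drawn here, read from left to right, is a 1,3-dipolar cycloaddition of a nitrile ylide to an alkene. Two bonds form, C1-C9 and C6-C5, and C9-C5 drops to a single bond. The product `COC[C@H]1C(C)=NCC1(C)C` is a five-membered ring holding one carbon-nitrogen double bond.

From the structures the ylide would be a high-energy, strongly nucleophilic species with a high-lying occupied frontier orbital. The forecaster reasoned that alkyl groups on both ends of the alkene would make the orbital match imperfect, but it reasoned that the dipole would be energetic enough to react anyway. The forecaster expected the two methyl groups on C5 to slow the approach and to place the barrier above that of an unsubstituted alkene. The forecaster reasoned that two carbon-carbon sigma bonds would replace one carbon-carbon pi bond and one pi bond of the ylide. It reasoned that the charge separation of the ylide would be quenched and that the step would release energy.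

The level is ωB97M-V/def2-TZVP//B3LYP-D3(BJ)/def2-SVP in the gas phase, the energies are given in electronic energy and a barrier is counted from the separated molecules, unless something else is named. For the climb to the saddle point, the calculation gives a barrier that comes to 9.5 kcal/mol in electronic energy above the separated molecules at ωB97M-V/def2-TZVP//B3LYP-D3(BJ)/def2-SVP in the gas phase. The blind forecast of 13.0 kcal/mol for the barrier in electronic energy above the separated molecules at ωB97M-V/def2-TZVP//B3LYP-D3(BJ)/def2-SVP in the gas phase turned out 3.5 kcal/mol too high.

The other starting point is the complex of the two partners. The same saddle point then shows a barrier that comes to 13.9 kcal/mol in electronic energy above the complex of the two partners at ωB97M-V/def2-TZVP//B3LYP-D3(BJ)/def2-SVP in the gas phase. How far apart do the two zeros lie? Counted from the complex of the two partners the barrier in electronic energy at B3LYP-D3(BJ)/def2-SVP in the gas phase is 6.9 kcal/mol higher than counted from the separated molecules. The depth of the complex is no sharp number here: in a double-zeta basis close partners borrow each other's basis functions, and that lowers both the complex and the transition state by a few kcal/mol against the separated molecules.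

What do other methods make of the same saddle point? One set of structures, the saddle point and the minima on both sides as optimised at B3LYP-D3(BJ)/def2-SVP, gives a barrier in electronic energy above the separated molecules in the gas phase of 5.4 kcal/mol at B3LYP-D3(BJ)/def2-SVP, 13.9 kcal/mol at B3LYP/6-31G(d), 4.9 kcal/mol at B3LYP-D3(BJ)/6-31G(d), 10.9 kcal/mol at ωB97X-D/def2-TZVP and 9.5 kcal/mol at ωB97M-V/def2-TZVP. Each of these can be set against the value from the method of the optimisation. For the first comparison, going from B3LYP-D3(BJ)/def2-SVP to B3LYP/6-31G(d)//B3LYP-D3(BJ)/def2-SVP, in electronic energy in the gas phase, raises the barrier, counted from the separated molecules, by 8.5 kcal/mol. Next, going from B3LYP-D3(BJ)/def2-SVP to B3LYP-D3(BJ)/6-31G(d)//B3LYP-D3(BJ)/def2-SVP, in electronic energy in the gas phase, moves the barrier, counted from the separated molecules, by 0.5 kcal/mol: the two values count as about the same. Finally, going from B3LYP-D3(BJ)/def2-SVP to ωB97X-D/def2-TZVP//B3LYP-D3(BJ)/def2-SVP, in electronic energy in the gas phase, raises the barrier, counted from the separated molecules, by 5.5 kcal/mol.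

The surrounding medium comes after the methods, with two solvents and two continuum models for each. Going from the gas phase to a conductor-like polarizable continuum model of toluene at B3LYP-D3(BJ)/def2-SVP, in electronic energy, raises the barrier, counted from the separated molecules, by 1.7 kcal/mol, while going from the gas phase to the SMD (solvation model based on density) continuum model of toluene at B3LYP-D3(BJ)/def2-SVP, in electronic energy, raises the barrier, counted from the separated molecules, by 2.3 kcal/mol. Going from the gas phase to a conductor-like polarizable continuum model of acetonitrile at B3LYP-D3(BJ)/def2-SVP, in electronic energy, raises the barrier, counted from the separated molecules, by 3.1 kcal/mol, while going from the gas phase to the SMD (solvation model based on density) continuum model of acetonitrile at B3LYP-D3(BJ)/def2-SVP, in electronic energy, raises the barrier, counted from the separated molecules, by 3.3 kcal/mol.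

Now to where the step leads. The separated molecules yield a reaction energy that comes to -77.2 kcal/mol in electronic energy between the separate, relaxed molecules of the two sides at ωB97M-V/def2-TZVP//B3LYP-D3(BJ)/def2-SVP in the gas phase. The path itself has a reaction energy that comes to -71.5 kcal/mol in electronic energy between the minima at the two ends of the path at ωB97M-V/def2-TZVP//B3LYP-D3(BJ)/def2-SVP in the gas phase. The same path also has a reaction energy that comes to -62.3 kcal/mol in electronic energy between the minima at the two ends of the path at B3LYP-D3(BJ)/def2-SVP in the gas phase. The blind forecast of -58.0 kcal/mol for the reaction energy in electronic energy between the separate, relaxed molecules of the two sides at ωB97M-V/def2-TZVP//B3LYP-D3(BJ)/def2-SVP in the gas phase turned out 19.2 kcal/mol too high.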